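`[N-:8]=[N+:9]=[O:4].C/[CH:3]=[CH:1]/C1OCCO1`

Student: How does this ring get built from nitrous oxide and the alkene, and how high is the climb?

Tutor: Begin with the ring of five atoms in which the bonds change: O4, N9 and N8 from one molecule, C3 and C1 from the other. Here is the reaction as drawn, with those atoms labelled: `[N-:8]=[N+:9]=[O:4].C/[CH:3]=[CH:1]/C1OCCO1>>C[C@H:3]1[O:4][N:9]=[N:8][C@@H:1]1C1OCCO1`. As drawn, from left to right, this step is a 1,3-dipolar cycloaddition of nitrous oxide to an alkene.

Read the left side atom by atom. In `[N-:8]=[N+:9]=[O:4]` the chain runs N8, N9, O4: N8 carries the formal negative charge, N9 carries the formal positive charge, and O4 stands at the end of the chain, doubly bonded to N9. In `C/[CH:3]=[CH:1]/C1OCCO1` C3 and C1 are joined by a double bond; C3 bears a methyl group, and C1 bears the ring with two oxygen atoms.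

Now the right side. In `C[C@H:3]1[O:4][N:9]=[N:8][C@@H:1]1C1OCCO1` the oxygen end of the chain, O4, is bonded to C3, and the nitrogen end, N8, is bonded to C1. Two bonds form, O4-C3 and N8-C1. C3-C1 drops to a single bond, and O4-N9 drops to a single bond. The methyl group stays on C3, and the ring with two oxygen atoms stays on C1.

What the drawing leaves open is the energy and the place of the transition state. Two conventions come in here. What follows is electronic energy at B3LYP-D3(BJ)/def2-SVP in the gas phase, with each barrier counted from the complex of the two partners, wherever nothing else is named. Bond orders are Wiberg bond orders in the IAO basis and charges are IAO charges.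

Keep your eye on the pairs O4 with C3 and N8 with C1. For those pairs, the point at 23% of the stretch of the path in which the bonds change has an electronic energy at B3LYP-D3(BJ)/def2-SVP in the gas phase of 22.9 kcal/mol above the complex of the two partners, with 2.30 Å for O4-C3 (bond order 0.14), 2.24 Å for N8-C1 (0.18).

Where does the transition state lie? The transition state lies at 44% of the stretch of the path in which the bonds change.

And how high does it stand? The calculation finds a 26.8 kcal/mol barrier at B3LYP-D3(BJ)/def2-SVP in the gas phase, in electronic energy, above the complex of the two partners. Placed beside it is a 30.6 kcal/mol barrier at ωB97M-V/def2-TZVP//B3LYP-D3(BJ)/def2-SVP in the gas phase, in electronic energy, above the complex of the two partners.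

How far have the two new bonds come at the transition state? The two forming bonds have made 39% of their change in bond order at the transition state, on average: by that measure (under 40% early, over 60% late) it is early; where it lies on the way, in per cent of the stretch, is another measure. Along the path the bonds change in one stage.

Return to O4-C3 and N8-C1, the two bonds that close the ring: the point at 95% of the stretch of the path in which the bonds change has an electronic energy at B3LYP-D3(BJ)/def2-SVP in the gas phase of 1.0 kcal/mol above the complex of the two partners, with 1.59 Å for O4-C3 (bond order 0.82), 1.56 Å for N8-C1 (0.92).

From the point at 95% of that stretch the energy has 7.2 kcal/mol yet to fall to the minimum at the product end of the path. The step carries a reaction energy of -6.2 kcal/mol at B3LYP-D3(BJ)/def2-SVP in the gas phase, in electronic energy, between the minima at the two ends of the path.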